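Faced with `C[N-:6][N+:2]#[C:7]C(F)(F)F.CS(=O)(=O)[C:3](C)=[CH2:8]>>CS(=O)(=O)[C@@:3]1(C)[C:7](C(F)(F)F)=[N:2][N:6](C)[CH2:8]1`, the forecaster thought that both molecules were short of electrons: the trifluoromethyl group would deplete one and the sulfonyl group would deplete the other. The step drawn here, read from left to right, is a 1,3-dipolar cycloaddition of a nitrile imine to an alkene. Partner A is `C[N-:6][N+:2]#[C:7]C(F)(F)F`, which bears N2, N6 and C7, and partner B is `[CH2:8]=[C:3](C)S(C)(=O)=O`, which bears C3 and C8.

What do the drawings fix? In partner A, N6 carries a methyl group, C7 carries the trifluoromethyl group, and N2 stands between them. In partner B, C3 carries a methyl group and the sulfonyl group, and C8 is a bare methylene end. Two bonds form, C7-C3 and N6-C8, and these close a five-membered ring through N2. In the product, C3 is bonded to the sulfur of the sulfonyl group, to its methyl group, to C7 and to C8.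

How high should the climb be? The forecaster reasoned that two depleted partners would weaken the main frontier-orbital pairing. It thought that a quaternary centre at C3 would add to the cost. The forecaster concluded that both effects would raise the barrier.

Which forming bond should be the longer at the saddle point? The forecaster reasoned that C7-C3 would be the longer because C3 would become quaternary. It expected N6-C8 at the open methylene end to be the shorter. The forecaster assumed that both forming bonds would still be long at that point.

And where on the path should the saddle point lie? The forecaster reasoned that a strongly exothermic step with long forming bonds would have an early transition state.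

The climb comes up for settling now. Barriers are counted from the complex of the two partners; unless something else is named they are given in electronic energy, in the gas phase, at ωB97M-V/def2-TZVP//B3LYP-D3(BJ)/def2-SVP. In the calculation, on the geometries optimised at B3LYP-D3(BJ)/def2-SVP, the saddle point's and those of the minima on both sides, the barrier in electronic energy above the complex of the two partners in the gas phase comes to 8.4 kcal/mol at B3LYP-D3(BJ)/def2-SVP, 10.3 kcal/mol at B3LYP/6-31G(d), 6.7 kcal/mol at B3LYP-D3(BJ)/6-31G(d), 12.0 kcal/mol at ωB97X-D/def2-TZVP and 10.1 kcal/mol at ωB97M-V/def2-TZVP. The blind forecast of 15.0 kcal/mol for the barrier in electronic energy above the complex of the two partners at ωB97M-V/def2-TZVP//B3LYP-D3(BJ)/def2-SVP in the gas phase was 4.9 kcal/mol too high.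

How does the step end in energy? The whole step has a reaction energy in electronic energy between the minima at the two ends of the path at ωB97M-V/def2-TZVP//B3LYP-D3(BJ)/def2-SVP in the gas phase that comes to -61.9 kcal/mol.

What does the climb ask of each partner? Bending the two molecules into their saddle-point shapes has a price, and the electronic distortion energy of partner A at B3LYP-D3(BJ)/def2-SVP in the gas phase, 11.1 kcal/mol, is larger than that of partner B, 6.0 kcal/mol. Against this stands an electronic interaction energy of -21.5 kcal/mol between the two distorted partners at the transition state at B3LYP-D3(BJ)/def2-SVP in the gas phase.

Now the geometry of the saddle point, one forming bond at a time. The optimised structure has a C7-C3 distance of 2.35 Å at the transition state. The forecast of 2.38 Å for C7-C3 was 0.03 Å too long, which counts as a hit. On the methylene side, the saddle point has an N6-C8 distance of 2.30 Å. The forecast of 2.22 Å for N6-C8 was 0.08 Å too short, which counts as a hit. In the closed ring, the calculation has a C7-C3 distance of 1.53 Å at the product end of the path and an N6-C8 distance of 1.46 Å.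

Does charge pass between the partners at the saddle point? Bond orders are Wiberg bond orders in the IAO basis and charges are IAO charges, at B3LYP-D3(BJ)/def2-SVP. Partner A has given up 0.08 e of charge at the transition state, and partner B has taken up 0.08 e of charge at the transition state.

How far have the new bonds come? The path runs in one stage. The saddle point carries a C7-C3 bond order of 0.24 at the transition state and an N6-C8 bond order of 0.26. N6-C8 and C7-C3 are about equally far along at the transition state, and the two forming bonds have made 26% of their change in bond order on average at the transition state. The blind forecast that the transition state would be early holds: the saddle point is early.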